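`C/[N+:9]([O-:2])=[CH:4]/C1CC1.C1[CH:6]=[CH:8]1`

The ring in which the bonds change has five atoms: O2, N9 and C4 from the nitrone `C/[N+:9]([O-:2])=[CH:4]/C1CC1`, C6 and C8 from the cyclopropene `C1[CH:6]=[CH:8]1`. In the nitrone, N9 carries a methyl group and the formal positive charge, O2 carries the formal negative charge, and C4 carries a cyclopropyl group and one hydrogen. N9 and C4 share a double bond. In the cyclopropene, C6 and C8 share the double bond of a three-membered ring, and a methylene group is the third member of that ring.

Which bonds must change to get from one side to the other? The whole reaction is `C/[N+:9]([O-:2])=[CH:4]/C1CC1.C1[CH:6]=[CH:8]1>>C[N:9]1[O:2][C@@H:8]2C[C@@H:6]2[C@H:4]1C1CC1`. Two bonds form: C4-C6 and O2-C8. C4-N9 drops to a single bond. C6-C8 drops to a single bond. The five atoms then make up a new five-membered ring, fused along C6-C8 to the three-membered ring. The cyclopropyl group on C4 and the methyl group on N9 stay where they are.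

Does that leave one route or two? Two, with the same list of bonds on each. What tells them apart is a name. The endo path leads to `C[N:9]1[O:2][C@@H:8]2C[C@@H:6]2[C@H:4]1C1CC1`, the exo path to `C[N:9]1[O:2][C@H:8]2C[C@H:6]2[C@H:4]1C1CC1`. These two products have the same connections and differ in their arrangement at C6 and C8. How high is the barrier on each path, and how does one product stand beside the other?

For the progress of each bond, the bond orders are of Wiberg's kind, in the IAO basis and the charges are IAO charges, at B3LYP-D3(BJ)/def2-SVP. The endo path comes to its transition state with C4-C6 and O2-C8 both forming. Which of the two has come further? C4-C6 and O2-C8 are about equally far along at the endo transition state.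

The exo path poses the same question for the same two bonds. At the exo transition state, C4-C6 and O2-C8 are about equally far along.

And where do the two transition states stand between the separated molecules and the products? The transition state is early in both paths.

Now the heights of the two saddle points. Energies are given in electronic energy at ωB97M-V/def2-TZVP//B3LYP-D3(BJ)/def2-SVP in the gas phase, unless something else is named, and a barrier is counted from the separated molecules. For the two paths, the calculation finds that the barrier in electronic energy above the separated molecules at ωB97M-V/def2-TZVP//B3LYP-D3(BJ)/def2-SVP in the gas phase on the exo path, 8.3 kcal/mol, and that on the endo path, 8.3 kcal/mol, are about the same. Set as a gap between the paths, the barrier in electronic energy above the separated molecules at ωB97M-V/def2-TZVP//B3LYP-D3(BJ)/def2-SVP in the gas phase of the endo path and that of the exo path lie 0.0 kcal/mol apart, which counts as about the same.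

Can one path be named over the other from these barriers? The exo path and the endo path lie too close to name a winner.

Do the two transition states differ in how far the forming bonds have come, or in the charges on the ring atoms? Set side by side in the calculation, the two paths are about the same in the mean share of their change in bond order that the two forming bonds have made, the charge on C4, the charge on O2, the charge on C6, the charge on C8 and the synchronicity, all at the transition state.

At the other end of each path stand the two products, and in the calculation the reaction energy in electronic energy between the separate, relaxed molecules of the two sides at ωB97M-V/def2-TZVP//B3LYP-D3(BJ)/def2-SVP in the gas phase on the exo path, -57.6 kcal/mol, is lower than that on the endo path, -55.2 kcal/mol.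

A last question: how do the two barriers look at the level that supplied the geometries? In the calculation, the barrier in electronic energy above the separated molecules at B3LYP-D3(BJ)/def2-SVP in the gas phase on the exo path, 3.4 kcal/mol, and that on the endo path, 3.7 kcal/mol, are about the same.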